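`Brc1ccc([C@H:8]([O:6][CH:2]=[CH2:5])[CH:9]=[CH2:4])cc1`

Notes to self on what "the barrier" means for this rearrangement. Start with the ring: the reacting atoms are O6, C2, C5, C4, C9 and C8, and at the transition state they form a ring of six atoms in a chair shape. The reactant is `Brc1ccc([C@H:8]([O:6][CH:2]=[CH2:5])[CH:9]=[CH2:4])cc1`, with a vinyl group on O6 and both a vinyl group and the bromophenyl ring on C8. The product is `Brc1ccc(/[CH:8]=[CH:9]/[CH2:4][CH2:5][CH:2]=[O:6])cc1`. Reading the two drawings against each other: C5-C4 forms, and O6-C8 breaks. C2-O6 rises to a double bond, which gives the aldehyde. C8-C9 rises to a double bond next to the aryl ring. C5-C2 drops to a single bond. C9-C4 drops to a single bond. One molecule goes in and one comes out.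

There is one saddle point, yet several numbers can be quoted for it. How high is the climb? How does the figure move with the kind of energy? And from which minimum is it counted?

Convention, so I don't mix things up when I come back to this: what follows is electronic energy at ωB97M-V/def2-TZVP on geometries from B3LYP-D3(BJ)/def2-SVP in the gas phase wherever nothing else is named, with each barrier counted from the reactant at its lowest located minimum. For this convention the calculation gives a barrier in electronic energy above the reactant at its lowest located minimum at ωB97M-V/def2-TZVP//B3LYP-D3(BJ)/def2-SVP in the gas phase that comes to 30.4 kcal/mol.

The starting point of the count is its own matter. Following the path back from the saddle point ends in a minimum of its own, and counting from there yields a barrier in electronic energy above the minimum at the reactant end of the path at ωB97M-V/def2-TZVP//B3LYP-D3(BJ)/def2-SVP in the gas phase that comes to 28.9 kcal/mol.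

Now the kinds of energy, back at the usual starting point. With the vibrational ground level included, going from electronic energy to electronic energy with zero-point energy at B3LYP-D3(BJ)/def2-SVP in the gas phase lowers the barrier, counted from the reactant at its lowest located minimum, by 1.5 kcal/mol. The computed value is then a barrier in electronic energy with zero-point energy above the reactant at its lowest located minimum at ωB97M-V/def2-TZVP//B3LYP-D3(BJ)/def2-SVP in the gas phase that comes to 29.0 kcal/mol.

The enthalpy of activation is the enthalpy of the transition state minus that of the reactant, meaning electronic energy plus zero-point and thermal contributions. For this step, going from electronic energy to enthalpy at B3LYP-D3(BJ)/def2-SVP in the gas phase lowers the barrier, counted from the reactant at its lowest located minimum, by 1.8 kcal/mol. That leaves a barrier in enthalpy above the reactant at its lowest located minimum at ωB97M-V/def2-TZVP//B3LYP-D3(BJ)/def2-SVP in the gas phase that comes to 28.7 kcal/mol.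

On to free energy: going from electronic energy to free energy (harmonic, 1 atm) at B3LYP-D3(BJ)/def2-SVP in the gas phase moves the barrier, counted from the reactant at its lowest located minimum, by 0.9 kcal/mol, which counts as about the same. The harmonic treatment returns a barrier in free energy (harmonic, 1 atm) above the reactant at its lowest located minimum at ωB97M-V/def2-TZVP//B3LYP-D3(BJ)/def2-SVP in the gas phase that comes to 29.5 kcal/mol. Handling the low modes differently, I get a barrier in free energy (low modes after Grimme, 1 atm) above the reactant at its lowest located minimum at ωB97M-V/def2-TZVP//B3LYP-D3(BJ)/def2-SVP in the gas phase that comes to 29.4 kcal/mol.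

What does the standard state do? With harmonic modes the result is a barrier in free energy (harmonic, 1 M) above the reactant at its lowest located minimum at ωB97M-V/def2-TZVP//B3LYP-D3(BJ)/def2-SVP in the gas phase that comes to 29.5 kcal/mol. The value I will quote for this step is a barrier in free energy (low modes after Grimme, 1 M) above the reactant at its lowest located minimum at ωB97M-V/def2-TZVP//B3LYP-D3(BJ)/def2-SVP in the gas phase that comes to 29.4 kcal/mol.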